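A: The bonds to name in `CC(C)C[C:6]#[N+:7][N-:4][C:5](C)=[O:1]>>CC(C)C[c:6]1[o:1][c:5](C)[n:4][n:7]1` are these: C6-O1 forms, and no bond is drawn as breaking. As drawn, from left to right, this step is a ring closure of an N-acyl nitrile imine to a 1,3,4-oxadiazole.

B: What else changes in the drawing? C5-O1 stands double on the left, and N4-C5 stands single.

A: C5-O1 drops to a single bond. N4-C5 gains double-bond character, and C6-N7 drops from a triple to a double bond. The methyl group stays on C5, and the branched chain stays on C6. The drawn product holds a five-membered ring with two nitrogens, one oxygen and two carbons.

B: Then the open questions. How high is the barrier of this closure? From which point is it counted? How far does the number move with the level, and how far with the medium?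

A: We need a convention first: unless something else is named, an energy here is an electronic energy at ωB97M-V/def2-TZVP on geometries from B3LYP-D3(BJ)/def2-SVP in the gas phase, and a barrier is counted from the reactant at its lowest located minimum. The climb to the saddle point comes out as a 5.2 kcal/mol barrier in electronic energy above the reactant at its lowest located minimum at ωB97M-V/def2-TZVP//B3LYP-D3(BJ)/def2-SVP in the gas phase.

B: One molecule goes in, so there are no separated partners to count from. What about the minimum at the reactant end of the path, a starting point of its own?

A: That count stands at a 5.2 kcal/mol barrier in electronic energy above the minimum at the reactant end of the path at ωB97M-V/def2-TZVP//B3LYP-D3(BJ)/def2-SVP in the gas phase.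

B: Now hold the geometries and change the level. What does each level give?

A: With the saddle point and the minima on both sides kept as optimised at B3LYP-D3(BJ)/def2-SVP, the barrier in electronic energy above the reactant at its lowest located minimum in the gas phase comes to 7.3 kcal/mol at B3LYP-D3(BJ)/def2-SVP, 6.4 kcal/mol at PBE0-D3(BJ)/def2-TZVP, 7.7 kcal/mol at ωB97X-D/def2-SVP, 6.8 kcal/mol at ωB97X-D/def2-TZVP and 5.2 kcal/mol at ωB97M-V/def2-TZVP.

B: Set against the level of the geometries, how far does each one move the count? Take them in turn.

A: In electronic energy in the gas phase, the change from B3LYP-D3(BJ)/def2-SVP to PBE0-D3(BJ)/def2-TZVP//B3LYP-D3(BJ)/def2-SVP moves the barrier, counted from the reactant at its lowest located minimum, by 0.9 kcal/mol, which counts as about the same.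

B: The next one?

A: In electronic energy in the gas phase, the change from B3LYP-D3(BJ)/def2-SVP to ωB97X-D/def2-SVP//B3LYP-D3(BJ)/def2-SVP moves the barrier, counted from the reactant at its lowest located minimum, by 0.4 kcal/mol, which counts as about the same.

B: And the one after it?

A: In electronic energy in the gas phase, the change from B3LYP-D3(BJ)/def2-SVP to ωB97X-D/def2-TZVP//B3LYP-D3(BJ)/def2-SVP moves the barrier, counted from the reactant at its lowest located minimum, by 0.5 kcal/mol, which counts as about the same.

B: Last, the medium. What do the continuum models do, one solvent at a time?

A: Going from the gas phase to a conductor-like polarizable continuum model of acetonitrile at B3LYP-D3(BJ)/def2-SVP, in electronic energy, moves the barrier, counted from the reactant at its lowest located minimum, by 0.5 kcal/mol, which counts as about the same. With the second model of that solvent, going from the gas phase to the SMD (solvation model based on density) continuum model of acetonitrile at B3LYP-D3(BJ)/def2-SVP, in electronic energy, moves the barrier, counted from the reactant at its lowest located minimum, by 0.5 kcal/mol, which counts as about the same.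

B: And the other solvent?

A: Going from the gas phase to a conductor-like polarizable continuum model of toluene at B3LYP-D3(BJ)/def2-SVP, in electronic energy, moves the barrier, counted from the reactant at its lowest located minimum, by 0.2 kcal/mol, which counts as about the same. With its second model, going from the gas phase to the SMD (solvation model based on density) continuum model of toluene at B3LYP-D3(BJ)/def2-SVP, in electronic energy, moves the barrier, counted from the reactant at its lowest located minimum, by 0.6 kcal/mol, which counts as about the same.

B: Where does the step lead?

A: The step shows a reaction energy in electronic energy between the minima at the two ends of the path at B3LYP-D3(BJ)/def2-SVP in the gas phase that comes to -30.2 kcal/mol. It also shows a reaction energy in electronic energy between the minima at the two ends of the path at ωB97M-V/def2-TZVP//B3LYP-D3(BJ)/def2-SVP in the gas phase that comes to -38.8 kcal/mol.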